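The bonds to make and break in this step, by atom label, come from `CCOC[C@@:4]1([Cl:9])[N:6]=[N:3]1>>CCOC[C:4][Cl:9].[N:6]#[N:3]`. The step drawn here, read from left to right, is a loss of dinitrogen from a diazirine to a carbene.

Breaking: C4-N6 and C4-N3, two bonds, both from the one carbon. Making: no pair of atoms that starts apart ends up bonded. N6-N3 is the link that stays between the two nitrogens; drawn double in the reactant, it rises to a triple bond in the product.

The reactant holds a three-membered ring of one carbon and two nitrogens, with the nitrogen-nitrogen double bond inside the ring. N6 and N3 each have two neighbours: C4 and each other. Neither bears a hydrogen or a substituent. C4 is the only carbon of the ring, and it has four neighbours: N6, N3, Cl9 and a methylene carbon. That methylene carbon carries an ethoxy group, which places the ether oxygen one carbon away from C4, with the ethyl group on the oxygen. C4-Cl9 is drawn as a single bond on both sides of the arrow, and the ethoxymethyl chain is drawn the same on both sides. No atom carries a formal charge on either side.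

The product side has two separate molecules. One is dinitrogen, N6 and N3 joined by their triple bond and bonded to nothing else. The other is the open-chain carbene, in which C4 now bears Cl9 and the methylene carbon, with the ring gone.

On geometries from B3LYP-D3(BJ)/def2-SVP throughout: electronic energies in the gas phase, with barriers from the reactant at its lowest located minimum. From B3LYP-D3(BJ)/def2-SVP to ωB97M-V/def2-TZVP this step's barrier goes from 33.5 kcal/mol to 33.9 kcal/mol: by +0.4 kcal/mol. That move has a median of +1.5 kcal/mol in its class (53 steps computed alike) and runs from -0.2 kcal/mol to +2.6 kcal/mol in eight of ten: this step lies inside that span. What to allow for on a next step of this class computed alike: 1.7 kcal/mol around the barrier at B3LYP-D3(BJ)/def2-SVP with the class's median added, as in eight of ten or more of these steps. This step's own sum, 35.0 kcal/mol, misses its barrier at ωB97M-V/def2-TZVP by 1.1 kcal/mol: within the allowance; without the median added the miss is 0.4 kcal/mol; this step is one of the 53 steps counted.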